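Begin with the ring of six reacting atoms, which you can trace in this reaction: `FC(F)(F)/[CH:6]=[CH:4]/[CH:8]=[CH2:2].C=CC(=O)[CH:3]=[CH2:1]>>C=CC(=O)[C@H:3]1[CH2:2][CH:8]=[CH:4][C@@H:6](C(F)(F)F)[CH2:1]1`. Walk round it and you pass C2, C8, C4, C6, C1 and C3. Where do these atoms come from? C2, C8, C4 and C6 are the four-carbon chain of `[CH2:2]=[CH:8]/[CH:4]=[CH:6]/C(F)(F)F`, and C3 and C1 are one vinyl arm of `C=CC(=O)[CH:3]=[CH2:1]`. C6 carries the trifluoromethyl group and C3 carries the carbonyl group.

As drawn, from left to right, this step is a Diels-Alder reaction.

What changes on the ring? C2-C3 forms and C6-C1 forms, so two new bonds appear. C2-C8 drops to a single bond, C4-C6 drops to a single bond, C3-C1 drops to a single bond, and C8-C4 rises to a double bond. The other vinyl arm of the ketone stays outside all this and keeps its double bond. The saddle point on this path has a shape you can name: endo, with the ketone's carbonyl group s-cis to the reacting C3-C1 double bond.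

Now for the question of this lecture. How high is the pass? And once you have a figure, how does it respond when you change the method, or place a medium around the molecules? You need a convention before any figure makes sense.

Energies are given in electronic energy at ωB97M-V/def2-TZVP//B3LYP-D3(BJ)/def2-SVP in the gas phase, unless something else is named, and a barrier is counted from the separated molecules. On that convention, the calculation arrives at a 14.7 kcal/mol barrier in electronic energy above the separated molecules at ωB97M-V/def2-TZVP//B3LYP-D3(BJ)/def2-SVP in the gas phase.

What happens when you change the method? Keeping the structures of the saddle point and of the minima on both sides as B3LYP-D3(BJ)/def2-SVP gave them, the barrier in electronic energy above the separated molecules in the gas phase is 7.7 kcal/mol at B3LYP-D3(BJ)/def2-SVP, 11.9 kcal/mol at M06-2X/6-311+G(d,p), 9.9 kcal/mol at M06-2X/6-31G(d), 5.9 kcal/mol at PBE0-D3(BJ)/def2-SVP and 14.7 kcal/mol at ωB97M-V/def2-TZVP. Now set each of these against the method that supplied the structures. Here, going from B3LYP-D3(BJ)/def2-SVP to M06-2X/6-31G(d)//B3LYP-D3(BJ)/def2-SVP, in electronic energy in the gas phase, raises the barrier, counted from the separated molecules, by 2.2 kcal/mol. Next, going from B3LYP-D3(BJ)/def2-SVP to M06-2X/6-311+G(d,p)//B3LYP-D3(BJ)/def2-SVP, in electronic energy in the gas phase, raises the barrier, counted from the separated molecules, by 4.2 kcal/mol. And going from B3LYP-D3(BJ)/def2-SVP to PBE0-D3(BJ)/def2-SVP//B3LYP-D3(BJ)/def2-SVP, in electronic energy in the gas phase, lowers the barrier, counted from the separated molecules, by 1.8 kcal/mol.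

What about a medium? You have two solvents, each treated with two continuum models. For the first solvent, going from the gas phase to a conductor-like polarizable continuum model of acetonitrile at B3LYP-D3(BJ)/def2-SVP, in electronic energy, moves the barrier, counted from the separated molecules, by 0.2 kcal/mol, which counts as about the same. Its second model gives this: going from the gas phase to the SMD (solvation model based on density) continuum model of acetonitrile at B3LYP-D3(BJ)/def2-SVP, in electronic energy, moves the barrier, counted from the separated molecules, by 0.1 kcal/mol, which counts as about the same. Turn to the other solvent, where going from the gas phase to a conductor-like polarizable continuum model of toluene at B3LYP-D3(BJ)/def2-SVP, in electronic energy, moves the barrier, counted from the separated molecules, by 0.2 kcal/mol, which counts as about the same. Its second model completes the set, as going from the gas phase to the SMD (solvation model based on density) continuum model of toluene at B3LYP-D3(BJ)/def2-SVP, in electronic energy, moves the barrier, counted from the separated molecules, by 0.6 kcal/mol, which counts as about the same.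

Where does the step lead? Over the pass lies the ring of `C=CC(=O)[C@H]1CC=C[C@@H](C(F)(F)F)C1`, and the calculation closes the path with a reaction energy in electronic energy between the minima at the two ends of the path at ωB97M-V/def2-TZVP//B3LYP-D3(BJ)/def2-SVP in the gas phase that comes to -40.6 kcal/mol. Beside it stands a reaction energy in electronic energy between the minima at the two ends of the path at B3LYP-D3(BJ)/def2-SVP in the gas phase that comes to -37.6 kcal/mol.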